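Which bonds between the labelled atoms are made and which are reduced in order in the step `C=C[N:8]=[N+:6]=[N-:3].CC[C:7]#[C:9]C(=O)OC>>C=C[n:8]1[n:6][n:3][c:9](C(=O)OC)[c:7]1CC`, and what barrier does it carry?

The step drawn here, read from left to right, is a 1,3-dipolar cycloaddition of an azide to an alkyne.

Two bonds have to be made, N8-C7 and N3-C9, while none has to be broken. The azide `C=C[N:8]=[N+:6]=[N-:3]` supplies the chain N8-N6-N3: N8 carries the vinyl group, N6 the formal positive charge and N3 the formal negative charge. The alkyne `CC[C:7]#[C:9]C(=O)OC` supplies the triple bond C7-C9, and its two ends differ: C7 carries an ethyl group, C9 the methyl ester group. The new bonds join N8 to the ethyl-bearing carbon and N3 to the ester-bearing carbon. N8-N6, N6-N3 and C7-C9 each stand in the ring of the product and carry a reduced order there. In `C=C[n:8]1[n:6][n:3][c:9](C(=O)OC)[c:7]1CC` the two new bonds close a triazole ring, and N8 is a ring nitrogen with its vinyl group, C7 a ring carbon with its ethyl group, C9 a ring carbon with its ester group, and N3 a bare ring nitrogen.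

The two barriers are taken from the separated molecules; one level serves throughout, B3LYP-D3(BJ)/def2-SVP in the gas phase, for geometries and harmonic frequencies too; in this class two molecules meet at the saddle point. Zero-point energy is what a molecule's vibrations keep at absolute zero; a barrier takes in its change from starting point to saddle point. A correction of +0.5 kcal/mol leads from this step's barrier of 13.4 kcal/mol in electronic energy to 13.9 kcal/mol with zero-point energy. +0.7 kcal/mol is the median correction over 177 of the class's steps, and +0.5 kcal/mol to +0.9 kcal/mol holds four in five of them; the step told here lies at the lower end of that range. With only the electronic barrier of a further step in hand: add 0.7 kcal/mol, keep 0.2 kcal/mol as margin; at least four of five counted steps lay inside. The rule's answer for this step is 14.1 kcal/mol, the calculated barrier 13.9 kcal/mol; they part by 0.2 kcal/mol: inside the margin.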